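`O=C1CC[N+:4](=[CH2:7])[N-:8]1.C/[CH:6]=[CH:1]/C=O`

The bonds to mark on the board are C7-C1 and N8-C6, in this reaction: `O=C1CC[N+:4](=[CH2:7])[N-:8]1.C/[CH:6]=[CH:1]/C=O>>C[C@H:6]1[N:8]2C(=O)CC[N:4]2[CH2:7][C@@H:1]1C=O`. Both are new bonds, and we find neither of them in the reactants as drawn.

The step drawn here, read from left to right, is a 1,3-dipolar cycloaddition of an azomethine imine to an alkene.

Let us read the partners one at a time. One partner, `C=[N+]1CCC(=O)[N-]1`, is a five-membered ring that holds two adjacent nitrogen atoms, a carbonyl group and two methylene groups, with one further methylene group outside the ring. We write it with its labels as `O=C1CC[N+:4](=[CH2:7])[N-:8]1`. Now we can see that N4 carries the formal positive charge and a double bond to C7, while N8, bonded to N4 and to the carbonyl carbon, carries the formal negative charge. The atoms C7, N4 and N8 make a chain of three. The other partner, `C/[CH:6]=[CH:1]/C=O`, is a chain of four carbon atoms: C6 carries the methyl group, C1 carries the formyl group, and a double bond, drawn trans, joins the two.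

Now we connect the ends. C7 is joined to C1 and N8 is joined to C6, so a new ring closes through N8, N4, C7, C1 and C6. The methyl group stands on the carbon bonded to N8, and the formyl group stands on the carbon bonded to C7. In the drawing, C7-N4 drops to a single bond, and C1-C6 drops to a single bond as well. The drawn product, `C[C@@H:6]1[C@@H:1](C=O)[CH2:7][N:4]2CCC(=O)[N:8]12`, has two five-membered rings that share the nitrogen-nitrogen bond. The transition state we follow here is exo, with formyl as the reference group, and s-trans at the carbonyl group on C1.

Let us bring in the calculation. Unless something else is named, an energy here is an electronic energy at B3LYP-D3(BJ)/def2-SVP in the gas phase and a barrier is counted from the complex of the two partners. Also, by bond order is meant the Wiberg bond order in the IAO basis.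

Our eyes go to C7 and C1, and to N8 and C6, where the point at 3% of the stretch of the path in which the bonds change has an electronic energy at B3LYP-D3(BJ)/def2-SVP in the gas phase of 6.3 kcal/mol above the complex of the two partners, with 2.83 Å for C7-C1 (bond order 0.04), 2.64 Å for N8-C6 (0.07).

Where does the transition state lie? In the calculation, the transition state is reached at 49% of the stretch of the path in which the bonds change.

How high does it stand? The climb comes out as a barrier of 15.7 kcal/mol in electronic energy above the complex of the two partners at B3LYP-D3(BJ)/def2-SVP in the gas phase. Beside it stands a barrier of 17.6 kcal/mol in electronic energy above the complex of the two partners at ωB97M-V/def2-TZVP//B3LYP-D3(BJ)/def2-SVP in the gas phase.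

And how far have the forming bonds changed there? At the transition state the two forming bonds stand, on average, at 38% of their change in bond order; under 40% counts as early and over 60% as late, so it is early; the per cent of the stretch measures something else, the place on the way.

The path has a single stage.

We return to C7 and C1, and to N8 and C6, where the point at 50% of the stretch of the path in which the bonds change has an electronic energy at B3LYP-D3(BJ)/def2-SVP in the gas phase of 15.7 kcal/mol above the complex of the two partners, with 2.16 Å for C7-C1 (bond order 0.39), 2.15 Å for N8-C6 (0.38).

At 50% of that stretch the path is not yet at its end: the energy there lies 40.7 kcal/mol above the minimum at the product end of the path. For the step as a whole we have a -25.0 kcal/mol reaction energy in electronic energy between the minima at the two ends of the path at B3LYP-D3(BJ)/def2-SVP in the gas phase.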